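I begin with the ring of atoms in which the bonds change, and I draw the step to find it: `C/[CH:6]=[CH:2]/[CH:7]=[CH:3]/Cl.CCOC(=O)C[CH:4]=[O:1]>>CCOC(=O)C[C@@H:4]1[C@@H:3](Cl)[CH:7]=[CH:2][C@@H:6](C)[O:1]1`. At the saddle point the reacting atoms form a ring of six: C3, C7, C2, C6, O1 and C4. The transition state is exo.

The step drawn here, read from left to right, is a hetero-Diels-Alder reaction of a diene with a heterodienophile.

Now I read the structures. Chlorine stands on C3 and the methyl group on C6. C4 is the aldehyde carbon, O1 its oxygen, and C4 carries the methylene that leads to the ester group. I commit to the drawn changes. C3-C4 forms and C6-O1 forms. C4-O1 drops to a single bond. C3-C7 drops to a single bond, and so does C2-C6. C7-C2 rises to a double bond.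

The saddle point and the minima on both sides were optimised at B3LYP-D3(BJ)/def2-SVP, in gas phase. Every other level is a single point on those geometries. How high is the saddle point? How far does that number differ from level to level?

Unless something else is named, an energy here is an electronic energy at B3LYP-D3(BJ)/def2-SVP in the gas phase and a barrier is counted from the separated molecules. I take the geometry's own level and find a barrier that comes to 12.2 kcal/mol above the separated molecules, in electronic energy at B3LYP-D3(BJ)/def2-SVP in the gas phase. Next I change the basis set, and the calculation gives a barrier that comes to 12.3 kcal/mol above the separated molecules, in electronic energy at B3LYP-D3(BJ)/6-31G(d)//B3LYP-D3(BJ)/def2-SVP in the gas phase. One level remains, and I take the dispersion term away. For the saddle point it gives a barrier that comes to 23.2 kcal/mol above the separated molecules, in electronic energy at B3LYP/6-31G(d)//B3LYP-D3(BJ)/def2-SVP in the gas phase.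

Now the two ends of the step. Where does the ring product lie against the two starting molecules? The geometry's own level gives a reaction energy that comes to -29.8 kcal/mol between the separate, relaxed molecules of the two sides, in electronic energy at B3LYP-D3(BJ)/def2-SVP in the gas phase. With the other basis set I have a reaction energy that comes to -29.5 kcal/mol between the separate, relaxed molecules of the two sides, in electronic energy at B3LYP-D3(BJ)/6-31G(d)//B3LYP-D3(BJ)/def2-SVP in the gas phase. The remaining level brings a reaction energy that comes to -20.6 kcal/mol between the separate, relaxed molecules of the two sides, in electronic energy at B3LYP/6-31G(d)//B3LYP-D3(BJ)/def2-SVP in the gas phase.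

Last, I set each barrier against the geometry's own level, in the same order. I start with the level that changes the basis set: with B3LYP-D3(BJ)/def2-SVP as the reference, B3LYP-D3(BJ)/6-31G(d)//B3LYP-D3(BJ)/def2-SVP moves the barrier, counted from the separated molecules, by no more than 0.1 kcal/mol, in electronic energy in the gas phase: the two values count as about the same. I finish with the remaining level: with B3LYP-D3(BJ)/def2-SVP as the reference, B3LYP/6-31G(d)//B3LYP-D3(BJ)/def2-SVP gives a barrier, counted from the separated molecules, that is 11.0 kcal/mol higher, in electronic energy in the gas phase.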